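`CC(C)/[CH:4]=[S+:8]/[O-:3].C1CC([CH:1]=[CH2:6])C1>>CC(C)[C@@H:4]1[S:8][O:3][C@H:1](C2CCC2)[CH2:6]1`

`CC(C)/[CH:4]=[S+:8]/[O-:3].Fc1cccc([CH:1]=[CH2:6])c1>>CC(C)[C@@H:4]1[S:8][O:3][C@H:1](c2cccc(F)c2)[CH2:6]1`

Each of the two reactions drawn here, read from left to right, is a 1,3-dipolar cycloaddition of a sulfine (a thiocarbonyl oxide) to an alkene.

Both reactions share the same sulfine, a carbon-sulfur-oxygen chain in which C4 carries an isopropyl group and one hydrogen, S8 carries a formal positive charge and O3 a formal negative charge. C4 is double-bonded to S8, and S8 is single-bonded to O3. The partner in each case is a monosubstituted alkene with the double bond C1-C6: C6 is a methylene end, and C1 carries one hydrogen and the varied group. In both members two bonds form, C4-C6 and O3-C1, joining the two ends of the sulfine to the two alkene carbons. C4-S8 drops to a single bond, C6-C1 drops to a single bond, and no bond is drawn as broken. The group that is changed stands on C1: a saturated ring of four carbons in the cyclobutyl member, and a benzene ring with fluorine meta to the point of attachment in the 3-fluorophenyl member. It sits directly on a reacting atom, one that gains a bond to O3. Each product is a saturated five-membered ring of C4, S8, O3, C1 and C6, in which sulfur and oxygen are neighbours. The isopropyl group stands on C4, next to S8, and the varied group stands on C1, next to O3. C6 is the ring methylene between these two carbons, and C4 and C1 are stereocentres as drawn.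

The energies at both levels rest on the geometries optimised at B3LYP-D3(BJ)/def2-SVP; no lower barrier is named where the two lie within 1.0 kcal/mol; all barriers here are electronic energies in the gas phase; for either member a barrier is the height above the separated molecules. For the cyclobutyl member the barrier at B3LYP-D3(BJ)/def2-SVP is 6.7 kcal/mol, for the 3-fluorophenyl member it is 4.0 kcal/mol; the 3-fluorophenyl member's is the lower by 2.7 kcal/mol. At B3LYP-D3(BJ)/def2-TZVP one finds a barrier of 15.3 kcal/mol for the cyclobutyl member and of 12.1 kcal/mol for the 3-fluorophenyl member: the two lie 3.2 kcal/mol apart, and the 3-fluorophenyl member has the lower barrier. The barriers move by +8.6 kcal/mol for the cyclobutyl member and by +8.1 kcal/mol for the 3-fluorophenyl member between B3LYP-D3(BJ)/def2-SVP and B3LYP-D3(BJ)/def2-TZVP: the gap (the 3-fluorophenyl member's barrier less the cyclobutyl member's) goes from -2.7 kcal/mol to -3.2 kcal/mol and so moves by 0.5 kcal/mol. Over 436 counted pairs, made of 356 reactions of this class, 9.1 kcal/mol is the median size of a barrier's move and 0.9 kcal/mol that of a gap's; eight of ten gaps move by 1.5 kcal/mol or less; the order that is called at B3LYP-D3(BJ)/def2-SVP, in 297 pairs, stands at B3LYP-D3(BJ)/def2-TZVP in 243, is turned round in none and is too close to call in 54; this pair is among those counted. Where a further pair of the class comes in, the gap at B3LYP-D3(BJ)/def2-TZVP is estimated as the gap at B3LYP-D3(BJ)/def2-SVP, plus or minus 1.5 kcal/mol in eight cases of ten; a single barrier is another matter: its median move, 9.1 kcal/mol, is at least twice the gap's, 0.9 kcal/mol; how true either level is lies outside these numbers. For this pair the gap's move is 0.5 kcal/mol: within the 1.5 kcal/mol of eight in ten; the 3-fluorophenyl member has the lower barrier at B3LYP-D3(BJ)/def2-SVP and at B3LYP-D3(BJ)/def2-TZVP alike: the order holds.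

How often such an estimate holds was counted on some computed cases of the class; for further cases it may hold less often.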